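The bonds to be made and broken carry atom labels in the reaction as drawn: `CO[B:8](OC)[CH2:2]/[CH:5]=[CH:9]/Cl.c1coc([CH:1]=[O:4])n1>>CO[B:8](OC)[O:4][C@@H:1](c1ncco1)[C@H:9](Cl)[CH:5]=[CH2:2]`. The step drawn here, read from left to right, is an allylboration of an aldehyde. The boron compound is `CO[B:8](OC)[CH2:2]/[CH:5]=[CH:9]/Cl`. Its boron atom B8 bears two methoxy groups and the methylene carbon C2. C2 is joined to C5, and C5 is joined by a double bond to C9, which bears one hydrogen and the chlorine atom. Across that double bond, C2 and the chlorine are drawn trans. The aldehyde is `c1coc([CH:1]=[O:4])n1`. Its ring has five atoms, one oxygen, one nitrogen and three carbons, and the formyl carbon C1 stands on the ring carbon between the oxygen and the nitrogen. C1 bears one hydrogen and is joined by a double bond to O4. Two bonds form: C9-C1, between carbons of the two molecules, and B8-O4, between the boron and the aldehyde oxygen. One bond breaks: C2-B8. Three further bonds change in the same step: C5-C2 rises to a double bond, C9-C5 drops to a single bond, and O4-C1 drops to a single bond. At the saddle point the reacting atoms B8, O4, C1, C9, C5 and C2 form a ring of six atoms, and that ring is a boat. The product is `CO[B:8](OC)[O:4][C@@H:1](c1ncco1)[C@H:9](Cl)[CH:5]=[CH2:2]`. C1 now bears hydrogen, the oxazole ring, O4 and C9, and C9 bears hydrogen, chlorine, C1 and C5. C2 is now a methylene end, and B8 bears three oxygens, O4 and those of the two methoxy groups. C1 and C9 are drawn as stereocentres. Electronic energies in the gas phase, barriers from the separated molecules; both levels on geometries from B3LYP-D3(BJ)/def2-SVP. Between B3LYP-D3(BJ)/def2-SVP and ωB97M-V/def2-TZVP this step's barrier moves by +8.6 kcal/mol: from 9.2 kcal/mol to 17.8 kcal/mol. Its class, 70 steps computed alike, has a median of +7.0 kcal/mol for that change, with eight of ten from +5.5 kcal/mol to +8.9 kcal/mol: this step lies inside that span. The barrier at B3LYP-D3(BJ)/def2-SVP with the class's median added came within 1.9 kcal/mol of the barrier at ωB97M-V/def2-TZVP in eight of ten or more of these steps: allow for as much on a next step of the class. On this step itself 9.2 kcal/mol with the median added gives 16.2 kcal/mol, 1.6 kcal/mol from the 17.8 kcal/mol at ωB97M-V/def2-TZVP: within that allowance; without the median added the miss is 8.6 kcal/mol; this step is one of the 70 steps counted.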